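The forecaster could see the two structures and which bonds change, and it could see no number from the calculation. The drawing in front of it was `[O-:7][C:1](C1C(N2[C@H](C)CCC(=C2NC=1)/C=N/c1ccc(Br)cc1)=O)=O.C[CH2:8][Br:4]>>C[CH2:8][O:7][C:1](C1C(=O)N2[C@@H](CCC(/C=N/c3ccc(Br)cc3)=C2NC=1)C)=O.[Br-:4]`. In kind, the step is an SN2 attack on an alkyl halide by a carboxylate. The substrate has two six-membered rings that share a nitrogen, an imine arm with a bromophenyl group, and a carboxylate group whose carbon is C1 and whose charged oxygen is O7. Bromoethane carries Br4 on its methylene carbon, C8. O7-C8 forms and C8-Br4 breaks, which gives the ethyl ester and bromide.

The forecaster pictured O7 attacking C8 from the back side and pushing out bromide. It reasoned from a simple carboxylate reacting with a methyl halide. It expected the methyl group on C8 to get in the way at the back side and raise the barrier. The anion should also be a weaker attacker than acetate, on the forecaster's mistaken premise that the electron-poor conjugated ring next to the ring carbonyl spreads its charge (resonance shares that charge between the carboxylate oxygens, not with the ring); that should raise the barrier further. The forecaster thought that charge would be better stabilised in the reactants than at the transition state, where part of it should sit on the departing bromide. It expected bromide to leave well and the carboxylate to be stabilised, so the transition state should be roughly central. The forecaster concluded with one figure for the barrier and one length each for O7-C8 and C8-Br4 in the transition structure.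

Both geometries and energies rest on OrbMol v2, which is a neural network potential. For the numbers that follow, the zero is the complex of both partners, with gas-phase electronic energy, if nothing else is said. How high is the step? The calculation yields a barrier of 15.4 kcal/mol. The blind guess of 19.0 kcal/mol for the barrier turned out 3.6 kcal/mol too high. One starting conformer lies behind the barrier.

Now the bonding at the transition state. Bond orders (Wiberg) and charges are those of GFN2-xTB. The saddle point shows an O7-C8 bond order of 0.29 in the transition structure and a C8-Br4 bond order of 0.54, beside a C1-O7 bond order of 1.43. Turning to charge, the substrate has given up charge at the saddle point, and the bromoethane has taken up charge at the transition state.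

The lengths come next, on the bromine side. The reactants have a C8-Br4 length of 1.98 Å at the start of the path, and the saddle point has a C8-Br4 length of 2.47 Å in the transition state. The guess of 2.40 Å for C8-Br4 was 0.07 Å too short. On the oxygen side, the product has O7-C8 at 1.47 Å at the product end of the path, and the saddle point shows an O7-C8 distance of 2.06 Å in the transition structure. The guess of 2.00 Å for O7-C8 proved 0.06 Å too short. The potential stands in for ωB97M-V in def2-TZVPD.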